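Study notes. Start at the reactant end of the path, with every drawn bond of the bicycle in place: `CO[C@@:1]12[CH:3]=[CH:7][C@@H:11]([O:2][C:8]1=O)[CH:6]=[C:5]2C>>CO[c:1]1[cH:3][cH:7][cH:11][cH:6][c:5]1C.O=[C:8]=[O:2]`.

The step drawn here, read from left to right, is a retro-Diels-Alder loss of carbon dioxide from the bicyclic adduct of a 2-pyrone and an alkyne.

Reading the left side: C1 and C11 are the two bridgeheads, and three bridges of two atoms each join them. One bridge is C3 and C7, one is C5 and C6, and the third is the lactone bridge of C8 and O2, with C8 carrying the carbonyl oxygen. C1 has four bonds to heavy atoms: the methoxy oxygen, C3, C5 and C8. C11 carries a hydrogen and is bonded to C7, C6 and O2. The methyl group stands on C5, next to C1.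

The six carbons C1, C3, C7, C11, C6 and C5 form a six-membered ring, and that ring is still there on the right, in `COc1ccccc1C`, with the methoxy and methyl groups on neighbouring carbons. The other product, `O=[C:8]=[O:2]`, is made of C8, O2 and the carbonyl oxygen.

Two bonds break, C1-C8 and C11-O2, and none forms. Each of the two joins a bridgehead to the lactone bridge. O2-C8, single in the lactone, rises to a double bond in `O=C=O`. In the six-membered ring, C1-C3, C1-C5, C7-C11 and C11-C6 are drawn single on the left, C3-C7 and C5-C6 double, and on the right all six are drawn alike.

Conventions for these notes: unless something else is named, an energy here is an electronic energy at B3LYP-D3(BJ)/def2-SVP in the gas phase, and a barrier is counted from the minimum at the reactant end of the path. Also, the bond orders are of Wiberg's kind, in the IAO basis and the charges are IAO charges.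

Now to the path. Look at the two bonds to the lactone bridge, C1-C8 and C11-O2: at 4% of the stretch of the path in which the bonds change the electronic energy at B3LYP-D3(BJ)/def2-SVP in the gas phase is 3.6 kcal/mol above the minimum at the reactant end of the path, with C1-C8 at 1.60 Å (bond order 0.82), C11-O2 at 1.59 Å (0.80).

Where does the transition state lie? The transition state lies at 32% of the stretch of the path in which the bonds change.

How high is that saddle point? The calculation gives an 11.8 kcal/mol barrier in electronic energy above the minimum at the reactant end of the path at B3LYP-D3(BJ)/def2-SVP in the gas phase. Right beside it stands a 16.6 kcal/mol barrier in electronic energy above the minimum at the reactant end of the path at ωB97M-V/def2-TZVP//B3LYP-D3(BJ)/def2-SVP in the gas phase.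

How far have the bond changes come at that saddle point? Judged by how far the bond changes have come at the transition state, 37% on average (under 40% early, over 60% late), the transition state is early; the per cent of the stretch says where it lies on the way, which is another measure.

The path runs in one stage.

Back to C1-C8 and C11-O2, now at the far side of the stretch: at 98% of the stretch of the path in which the bonds change the electronic energy at B3LYP-D3(BJ)/def2-SVP in the gas phase is 29.4 kcal/mol below the minimum at the reactant end of the path, with C1-C8 at 2.38 Å (bond order 0.07), C11-O2 at 2.35 Å (0.03).

At 98% of that stretch the path is not yet at its end: the energy there lies 27.4 kcal/mol above the minimum at the product end of the path.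

The step as drawn comes out with a -56.8 kcal/mol reaction energy in electronic energy between the minima at the two ends of the path at B3LYP-D3(BJ)/def2-SVP in the gas phase.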